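At the reactant end of the path stand two separate molecules, a six-membered ring with three nitrogen atoms and a terminal alkyne, and the reaction as drawn is `OC[c:4]1nc[cH:8][n:7][n:3]1.c1ccc(C[C:5]#[CH:1])nc1>>OC[c:4]1nc[cH:8][c:5](Cc2ccccn2)[cH:1]1.[N:7]#[N:3]`. In the ring, C4 carries the hydroxymethyl group and stands between N3 and the unlabelled ring nitrogen. N3 is bonded to N7, and N7 to C8, which carries a hydrogen. The remaining ring carbon stands between C8 and the unlabelled nitrogen. In the alkyne, C1 is the terminal carbon of the triple bond and bears a hydrogen, while C5 bears the methylene group that links it to a pyridine ring. Two bonds form, C4-C1 and C8-C5, and two break, C4-N3 and N7-C8. N3 and N7 leave as dinitrogen. The new six-membered ring holds C4, C1, C5 and C8 along with the unlabelled nitrogen and the remaining ring carbon, so the hydroxymethyl group ends up on C4 and the methylene link on C5.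

As drawn, from left to right, this step is a Diels-Alder reaction of a triazine or pyridazine with an alkyne in which dinitrogen leaves in the same kinetic step. From the saddle point the path followed at this level leads down to the aromatic ring and dinitrogen and passes the bicyclic adduct's geometry without stopping at a minimum.

Throughout, unless the sentence names something else, read every energy as electronic energy at B3LYP-D3(BJ)/def2-SVP in the gas phase and every barrier as measured from the complex of the two partners. By bond order is meant the Wiberg bond order in the IAO basis.

Where on the path does the transition state lie? 18% of the stretch of the path in which the bonds change lies before the transition state. How high is that saddle point? The calculation gives a barrier that comes to 27.4 kcal/mol above the complex of the two partners, in electronic energy at B3LYP-D3(BJ)/def2-SVP in the gas phase. Beside it stands a barrier that comes to 28.9 kcal/mol above the complex of the two partners, in electronic energy at ωB97M-V/def2-TZVP//B3LYP-D3(BJ)/def2-SVP in the gas phase.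

Two ring carbons, C4 and C8, hold all four bonds that form or break. 18% into the stretch of the path in which the bonds change, the electronic energy at B3LYP-D3(BJ)/def2-SVP in the gas phase stands at 27.4 kcal/mol above the complex of the two partners; C4-C1 is 2.10 Å long (bond order 0.37), C8-C5 is 2.21 Å long (0.32), C4-N3 is 1.39 Å long (1.19), N7-C8 is 1.38 Å long (1.28). How far have these four bonds at C4 and C8 moved at the transition state? At the transition state the four forming and breaking bonds stand, on average, at 21% of their change in bond order; under 40% counts as early and over 60% as late, so it is early; the per cent of the stretch measures something else, the place on the way.

Do C4-C1, C8-C5, C4-N3 and N7-C8 change together or one after the other? Along the path C4-C1 and C8-C5 change together, and along the path C4-N3 and N7-C8 change together. Along the path C4-C1 changes before C4-N3, and along the path N7-C8 lags behind C8-C5. At C1 and C5, C4-C1 is half changed at 29% of the stretch of the path in which the bonds change, and C8-C5 is half changed at 33% of that stretch. At N3 and N7, C4-N3 is half changed at 66% of that stretch, and N7-C8 is half changed at 66% of that stretch. The path runs in two stages through a single transition state, with no minimum between them.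

Past the saddle point, C4 and C8 again carry the changes. 51% into the stretch of the path in which the bonds change, the electronic energy at B3LYP-D3(BJ)/def2-SVP in the gas phase stands at 18.4 kcal/mol below the complex of the two partners; C4-C1 is 1.53 Å long (bond order 0.99), C8-C5 is 1.52 Å long (0.98), C4-N3 is 1.56 Å long (0.85), N7-C8 is 1.54 Å long (0.89). The path goes on beyond the point at 51% of that stretch: the energy there is still 72.3 kcal/mol above the minimum at the product end of the path. The step as a whole has a -90.7 kcal/mol reaction energy between the minima at the two ends of the path, in electronic energy at B3LYP-D3(BJ)/def2-SVP in the gas phase.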